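How close can a forecast made from the bare drawing come to what the calculation finds for this step?

The forecaster could see the structures and the bonds that change, and it could see no number from the calculation. Let us look at that same drawing: `[CH:3]#[N+:8][O-:4].CSC1=CC(=O)[CH:5]=[CH:9]C1=O>>CSC1=CC(=O)[C@H:5]2[O:4][N:8]=[CH:3][C@H:9]2C1=O`. As drawn, from left to right, this step is a 1,3-dipolar cycloaddition of a nitrile oxide to an alkene. Partner A is `[CH:3]#[N+:8][O-:4]`, which bears C3, O4 and N8, and partner B is `CSC1=CC(=O)[CH:5]=[CH:9]C1=O`, which bears C5 and C9.

Read the drawing slowly. Partner B is a six-membered ring with two carbonyl groups and a methylthio group. C5 and C9 are the two carbons of the double bond that carries no substituent, and each of them stands next to a carbonyl carbon. Partner A is a short chain: C3 with its hydrogen, then N8, then O4. Two bonds form, C3-C9 and O4-C5, and a five-membered ring closes through C5, O4, N8, C3 and C9. In the product, C9-C5 drops to a single bond and C3-N8 drops from a triple to a double bond.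

Now follow the forecaster's thinking. The forecaster reasoned that a carbonyl on each of C5 and C9 made this double bond strongly electron-poor. It reasoned that the high-lying filled orbital of the nitrile oxide should pair well with such an alkene and lower the electronic barrier. It argued that two molecules combining into one should add an entropy penalty to the free energy. The forecaster concluded that the free-energy barrier would be the net of these two effects, and it committed to one figure.

On the lengths, the forecaster mistook the carbon end of the dipole for the more nucleophilic terminus, which in a nitrile oxide is the oxygen. It expected C3-C9 to be the shorter forming bond at the transition state and O4-C5 the longer one. On the look of the transition state, the forecaster judged that both distances should stay well beyond those of the final single bonds. It expected the double bond of partner B to stretch only slightly. The forecaster reasoned that two pi bonds giving way to two sigma bonds and a stable five-membered ring should make the step quite exothermic. The forecaster concluded that the transition state should lie early.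

Now we can turn to the calculation, and we need its convention. Unless something else is named, an energy here is a free energy (low modes after Grimme, 1 M) at ωB97M-V/def2-TZVP on geometries from B3LYP-D3(BJ)/def2-SVP in the gas phase and a barrier is counted from the separated molecules. The path runs in one stage. The step as a whole comes with a -26.1 kcal/mol reaction energy at ωB97M-V/def2-TZVP//B3LYP-D3(BJ)/def2-SVP in the gas phase, in free energy (low modes after Grimme, 1 M), between the separate, relaxed molecules of the two sides.

Start with the frontier orbitals of the two partners. The gap from the HOMO of partner B to the LUMO of partner A at B3LYP-D3(BJ)/def2-SVP, 7.0 eV, is larger than the gap from the HOMO of partner A to the LUMO of partner B at B3LYP-D3(BJ)/def2-SVP, 4.0 eV.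

Next, take the electronic barrier apart. The 18.5 kcal/mol of electronic energy to distort partner A, the 4.6 kcal/mol of electronic energy to distort partner B and the electronic interaction energy of -15.9 kcal/mol between them add up to the barrier of 7.2 kcal/mol in electronic energy above the separated molecules at B3LYP-D3(BJ)/def2-SVP in the gas phase. The electronic distortion energy of partner B at B3LYP-D3(BJ)/def2-SVP in the gas phase, 4.6 kcal/mol, is smaller than that of partner A, 18.5 kcal/mol.

The medium is worth a glance as well. At B3LYP-D3(BJ)/def2-SVP, in electronic energy, the SMD (solvation model based on density) continuum model of acetonitrile in place of the gas phase moves the barrier, counted from the separated molecules, by 0.5 kcal/mol: the two values count as about the same.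

Then comes the free-energy barrier itself. On the geometries optimised at B3LYP-D3(BJ)/def2-SVP, the saddle point's and those of the minima on both sides, the barrier in free energy (low modes after Grimme, 1 M) above the separated molecules in the gas phase comes to 18.1 kcal/mol at B3LYP-D3(BJ)/def2-SVP, 16.3 kcal/mol at B3LYP-D3(BJ)/6-31G(d), 20.5 kcal/mol at B3LYP-D3(BJ)/def2-TZVP, 24.4 kcal/mol at ωB97X-D/def2-TZVP and 22.3 kcal/mol at ωB97M-V/def2-TZVP. The blind forecast of 22.0 kcal/mol for the barrier in free energy (low modes after Grimme, 1 M) above the separated molecules at ωB97M-V/def2-TZVP//B3LYP-D3(BJ)/def2-SVP in the gas phase turned out 0.3 kcal/mol too low, which counts as a hit.

Take the two new bonds one at a time. The carbon-carbon bond comes in with C3-C9 at 2.14 Å at the transition state. The forecast of 2.18 Å for C3-C9 turned out 0.04 Å too long, which counts as a hit. The finished bond has C3-C9 at 1.52 Å at the product end of the path.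

On to the carbon-oxygen bond, which comes in with O4-C5 at 2.31 Å at the transition state. The forecast of 2.40 Å for O4-C5 turned out 0.09 Å too long, which counts as a hit. Once finished, the product has O4-C5 at 1.46 Å at the product end of the path.

Lengths are one measure, and bond orders are another. By bond order is meant the Wiberg bond order in the IAO basis, by charge the IAO charge, at B3LYP-D3(BJ)/def2-SVP. The two new bonds carry a bond order of 0.32 for C3-C9 at the transition state and a bond order of 0.23 for O4-C5. The old framework carries a bond order of 2.14 for C3-N8, a bond order of 1.52 for C9-C5 and a bond order of 1.44 for N8-O4. Between the partners, partner A has given up 0.05 e of charge at the transition state, and partner B has taken up 0.05 e of charge at the transition state.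

How far have the new bonds come? C3-C9 stands at 33% of its change in bond order at the transition state, and O4-C5 stands at 25% of its change in bond order. The two forming bonds have made 29% of their change in bond order on average. The blind forecast that the transition state would be early holds: the saddle point is early.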